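What could the forecaster see, and what not? In view were the structures, the bonds that change, the level and the medium; hidden was every number of the calculation. The structures come first: `CCC(=O)C[CH2:4][C:7](C)(C)[Se@@:3](C)=[O:1]>>CCC(=O)C[CH:4]=[C:7](C)C.C[Se:3][OH:1]`. As drawn, from left to right, this step is a selenoxide syn elimination.

Read off the drawing, Se3 carries a methyl group and O1, and it sits on C7. C7 carries two methyl groups and is joined to C4. C4 carries H4 and a methylene that leads on to the ketone. Two bonds break, H4-C4 and C7-Se3, and one forms, H4-O1; C4-C7 rises to a double bond, and Se3-O1 drops to a single bond. H4 ends up on O1, and O1 stays on Se3, so the selenium leaves as one small molecule with its methyl group.

What can be inferred from the drawing alone? The forecaster reasoned that the two methyl groups on C7 would weaken the C7-Se3 bond. It thought that the alkene would be well stabilized by its three substituents. The forecaster judged the ketone too remote to take part directly. It argued that the substitution on C7 should bring the barrier down somewhat from that of a primary case. The forecaster pictured H4 roughly midway between C4 and O1. It reasoned that the C7-Se3 bond would be stretched substantially and the H4-O1 bond would be partly formed. It concluded that the transition state would sit near the middle of the path.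

Each of these claims needs its own test, and the height comes first. A height needs a reference. Here, the level is ωB97M-V/def2-TZVP//B3LYP-D3(BJ)/def2-SVP in the gas phase, the energies are given in free energy (low modes after Grimme, 1 M) and a barrier is counted from the reactant at its lowest located minimum, unless something else is named. How high is the climb? The calculation arrives at a barrier that comes to 19.1 kcal/mol in free energy (low modes after Grimme, 1 M) above the reactant at its lowest located minimum at ωB97M-V/def2-TZVP//B3LYP-D3(BJ)/def2-SVP in the gas phase. The blind forecast of 20.5 kcal/mol for the barrier in free energy (low modes after Grimme, 1 M) above the reactant at its lowest located minimum at ωB97M-V/def2-TZVP//B3LYP-D3(BJ)/def2-SVP in the gas phase came out 1.4 kcal/mol too high, which counts as a hit.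

And what does the whole step release or cost? Across the step stands a reaction energy of -15.3 kcal/mol in free energy (low modes after Grimme, 1 M) between the separate, relaxed molecules of the two sides at ωB97M-V/def2-TZVP//B3LYP-D3(BJ)/def2-SVP in the gas phase.

A height says little about the structure at the top, so the geometry has to be asked about bond by bond. How far has the selenium moved from carbon? The optimised structure has C7-Se3 at 2.06 Å at the reactant end of the path and C7-Se3 at 2.55 Å at the transition state. The forecast of 2.45 Å for C7-Se3 came out 0.10 Å too short, which counts as a hit.

The hydrogen stands between two atoms, and both distances are needed. On the carbon side the path opens with H4-C4 at 1.11 Å at the reactant end of the path, and the transition state has H4-C4 at 1.28 Å at the transition state. On the oxygen side the path closes with H4-O1 at 0.98 Å at the product end of the path, and the transition state has H4-O1 at 1.34 Å at the transition state. The forecast of 1.30 Å for H4-O1 came out 0.04 Å too short, which counts as a hit.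

Can lengths of such different bonds be compared at all? A common measure is needed. By bond order is meant the Wiberg bond order in the IAO basis, by charge the IAO charge, at B3LYP-D3(BJ)/def2-SVP. The transition state carries a bond order of 0.36 for H4-O1 at the transition state, a bond order of 0.54 for H4-C4 and a bond order of 0.41 for C7-Se3. Between the two carbons that end up doubly bonded stands a bond order of 1.26 for C4-C7. The bond order of C7-Se3 at the transition state, 0.41, is smaller than that of H4-C4, 0.54.

What has happened to the charge on the two atoms of the selenium-oxygen unit? Se3 starts with a charge of 1.04 e on Se3 at the reactant end of the path and comes to a charge of 0.67 e on Se3 at the transition state. O1 starts with a charge of -0.87 e on O1 at the reactant end of the path and comes to a charge of -0.73 e on O1 at the transition state.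

Raw bond orders still leave open how far each bond has travelled between its two ends. Counted that way, H4-O1 has made 41% of its change in bond order, H4-C4 has made 43% of its change in bond order and C7-Se3 has made 47% of its change in bond order. Does any one bond run away from the others? At the transition state, H4-C4 and H4-O1 are about equally far along, and C7-Se3 and H4-C4 are about equally far along at the transition state. Is there any halt on the way? The path runs in one stage.

Where, then, does the transition state stand on that path? The three forming and breaking bonds have made 44% of their change in bond order on average at the transition state. The blind forecast that the transition state would be central holds: this is a central transition state.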